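For `O=C1O[C@H](C[C:4]#[CH:7])C[C@@H]1n1cccc1.[N:8](C1CCCCC1)=[N+:6]=[N-:5]>>C1CC(CCC1)[n:8]1[n:6][n:5][c:4](C[C@H]2OC([C@H](C2)n2cccc2)=O)[cH:7]1`, how large is the barrier, and how long are the two new bonds at the saddle point?

On seeing the structures, the forecaster thought that both bonds should form in one step. It also expected a single transition state with a bent azide and a bent alkyne. Read left to right, the step is a cycloaddition of an azide to a terminal alkyne that gives the 1,4-triazole.

Let us read the labels together, since everything below hangs on them. C4 and C7 are the two alkyne carbons: C4 is joined to the methylene group of the substrate, and C7 bears the hydrogen. N8 carries the cyclohexyl ring, N6 is the central nitrogen of the azide, and N5 is its terminal nitrogen. Between the two sides, C7-N8 forms and C4-N5 forms. The product holds a five-membered triazole ring.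

The forecaster was shown the structures, the bonds that change, the method and what was asked, but no number. The forecaster reasoned that the methylene group would keep the lactone and the pyrrole ring from having much electronic effect on the alkyne. It judged the alkyne an unactivated one and the azide a plain secondary alkyl azide. It reasoned that the barrier would come mainly from the cost of distorting both partners, above all from bending the azide. It thought that orbital interaction would offset this only modestly. It argued that a purely electronic energy would carry no entropy or zero-point penalty. It expected a dispersion contact between the cyclohexyl ring and the substrate to lower the barrier slightly.

For the lengths, the forecaster expected both forming bonds to be long at the saddle point. It reasoned that the unsubstituted C7 could approach N8 closely, and that N8 would have a large share of the azide's highest occupied orbital. It expected the alkyl substituent on C4 and the terminal position of N5 to hold C4-N5 back, so it expected C7-N8 to be the shorter bond.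

Now for the calculation, one question at a time. The energies and structures come from OrbMol v2, which is a neural network potential. The potential was fitted to ωB97M-V with def2-TZVPD. Energies and geometries both carry a correction from a small network taught on related steps at the potential's target DFT level. For everything below, the measure is gas-phase electronic energy, from the isolated molecules.

Compare the two sides of the step, and you find an energy change of -76.2 kcal/mol between the separated, relaxed molecules of the two sides. Your first question has its answer in a barrier of 20.2 kcal/mol. The blind guess of 18.0 kcal/mol for the barrier ended up 2.2 kcal/mol too low. The barrier is that of one starting conformer.

Next, look at the bonds themselves. GFN2-xTB supplied charges and Wiberg bond orders. The saddle point shows C7-N8 with a bond order of 0.25 at the saddle and C4-N5 with a bond order of 0.25. Within the alkyne and the azide, it carries C7-C4 with a bond order of 2.61, N8-N6 with a bond order of 1.49 and N6-N5 with a bond order of 2.07.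

For scale, the product has C7-N8 at 1.35 Å at the path's end and C4-N5 measuring 1.36 Å at the path's product end. Your second question concerns the optimised saddle point, which has C7-N8 at 2.14 Å in the transition structure. The forecast of 2.12 Å for C7-N8 lay 0.02 Å too short. Its partner bond appears there as C4-N5 measuring 2.17 Å at the saddle point. The forecast of 2.22 Å for C4-N5 came out 0.05 Å too long.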